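Look first at what the drawings give you. Here are the two reactants, `c1ccc([C:8]2=[CH:4][C:2](=[O:7])[C:3](=[O:6])[O:5]2)c(C2OCCO2)c1` and `CC(=O)N(C)c1ccccc1[C:8]1=[CH:4][C:2](=[O:7])[C:3](=[O:6])[O:5]1`. Each has a five-membered ring with C8, C4, C2, C3 and O5 in it, carbonyl groups at C2 and C3, and an aryl ring hanging on C8. What has been changed? Only the group on the aryl carbon next to the one that carries C8: a 1,3-dioxolan-2-yl group in one member, an acetyl(methyl)amino group in the other. That group stands on no reacting atom, and it stands on no neighbour of one either.

Which bonds change? O5-C3 and C3-C2 break, and C3 leaves with O6 as carbon monoxide, `[C-]#[O+]`. O5-C8 rises to a double bond, C4-C8 drops to a single bond, C2-C4 rises to a double bond, and C3-O6 rises to a triple bond. The organic product of the first member is the ketene `O=C=CC(=O)c1ccccc1C1OCCO1`, and that of the second is `CC(=O)N(C)c1ccccc1C(=O)C=C=O`.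

What could a group so placed do? The forecaster reasoned that C8 would take on positive, carbonyl-like character as O5 becomes a ketone oxygen. A group pushing electron density into the aryl ring should stabilise that developing carbonyl, and so should a group reaching C8 through space. The forecaster pictured the acetyl(methyl)amino group as a nitrogen donor whose amide oxygen would offer C8 a weak electrostatic contact. The 1,3-dioxolan-2-yl group was thought to donate nothing and to withdraw slightly through its two oxygens. The forecaster expected the acetyl(methyl)amino member to have the lower barrier. The forecaster judged the electronic difference behind that gap to be real but not large.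

What follows is electronic energy at ωB97M-V/def2-TZVP on geometries from B3LYP-D3(BJ)/def2-SVP in the gas phase wherever nothing else is named, with each barrier counted from the reactant at its lowest located minimum. The blind forecast that the acetyl(methyl)amino member would have the lower barrier holds: the barrier in electronic energy above the reactant at its lowest located minimum at ωB97M-V/def2-TZVP//B3LYP-D3(BJ)/def2-SVP in the gas phase for the 1,3-dioxolan-2-yl member, 29.1 kcal/mol, is higher than that for the acetyl(methyl)amino member, 27.7 kcal/mol. As for the size of the gap, the blind forecast of 1.5 kcal/mol for the gap by which the acetyl(methyl)amino member would lie below the other, both barriers taken in electronic energy above the reactant at its lowest located minimum at ωB97M-V/def2-TZVP//B3LYP-D3(BJ)/def2-SVP in the gas phase, came out 0.1 kcal/mol too large, which counts as a hit.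

What does the swap do, then, from one member to the other? The barrier in electronic energy above the reactant at its lowest located minimum at ωB97M-V/def2-TZVP//B3LYP-D3(BJ)/def2-SVP in the gas phase of the acetyl(methyl)amino member lies 1.4 kcal/mol below that of the 1,3-dioxolan-2-yl member.

Now open up the transition states. O5 sits on C8, the atom that carries the aryl ring, and the bond to ask about is O5-C3, then C3-C2. By bond order is meant the Wiberg bond order in the IAO basis, by charge the IAO charge, at B3LYP-D3(BJ)/def2-SVP. Set the two structures side by side: the two members are about the same in the O5-C3 distance, the C3-C2 distance, the charge on O5, the charge on C3 and the charge on C2, all at the transition state.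

How evenly do the two bonds break? At the transition state of the 1,3-dioxolan-2-yl member, C3-C2 is less advanced than O5-C3. And where on the path does the saddle point sit? The transition state is late in both members.

Where does each step end? The 1,3-dioxolan-2-yl member comes to a reaction energy of 14.4 kcal/mol in electronic energy between the separate, relaxed molecules of the two sides at ωB97M-V/def2-TZVP//B3LYP-D3(BJ)/def2-SVP in the gas phase for the 1,3-dioxolan-2-yl member. The acetyl(methyl)amino member comes to a reaction energy of 13.4 kcal/mol in electronic energy between the separate, relaxed molecules of the two sides at ωB97M-V/def2-TZVP//B3LYP-D3(BJ)/def2-SVP in the gas phase for the acetyl(methyl)amino member.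

Finally, look at the pair of barriers once more, this time from the method that supplied the geometries: the barrier in electronic energy above the reactant at its lowest located minimum at B3LYP-D3(BJ)/def2-SVP in the gas phase for the acetyl(methyl)amino member, 28.2 kcal/mol, is lower than that for the 1,3-dioxolan-2-yl member, 29.9 kcal/mol.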